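In `C/[CH:5]=[S+:3]/[O-:4]`, C5 carries a methyl group and one hydrogen and is doubly bonded to S3. S3 bears the formal positive charge, and the O4 bound to it bears the formal negative charge, so the reacting part of this partner is a chain of three atoms, C5, S3 and O4, with a carbon at one terminus and an oxygen at the other. In `CC(C)(C)C(=O)[CH:7]=[CH2:9]`, the double bond runs from C7 to C9. C7 carries one hydrogen and the carbonyl group, whose carbon holds a tert-butyl group; C9 is a bare methylene end. The carbonyl oxygen carries no label and stands outside the bonds that change.

The product as drawn is `CC(C)(C)C(=O)[C@@H:7]1[O:4][S:3][C@@H:5](C)[CH2:9]1`, with a five-membered ring. Around that ring the atoms run C7, O4, S3, C5, C9 and back to C7; the methyl group stays on C5 and the carbonyl group stays on C7. Neither S3 nor O4 bears a formal charge there. Two bonds form, C5-C9 and O4-C7. C5-S3 drops to a single bond, and C9-C7 drops to a single bond. S3 remains bound to O4 on both sides of the drawing.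

The step drawn here, read from left to right, is a 1,3-dipolar cycloaddition of a sulfine (a thiocarbonyl oxide) to an alkene.

To follow the path in numbers, note that energies are given in electronic energy at B3LYP-D3(BJ)/def2-SVP in the gas phase, unless something else is named, and a barrier is counted from the complex of the two partners. Likewise, bond orders are Wiberg bond orders in the IAO basis.

The atoms to watch are C5 and C9 on one side and O4 and C7 on the other, the two pairs that the ring must join. In the calculation, at 2% of the stretch of the path in which the bonds change the electronic energy at B3LYP-D3(BJ)/def2-SVP in the gas phase is 5.6 kcal/mol above the complex of the two partners, with C5-C9 at 2.63 Å (bond order 0.07), O4-C7 at 2.65 Å (0.05).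

How high is the pass between the two partners and the ring? The calculation gives a barrier of 13.8 kcal/mol in electronic energy above the complex of the two partners at B3LYP-D3(BJ)/def2-SVP in the gas phase. Beside it stands a barrier of 21.3 kcal/mol in electronic energy above the complex of the two partners at ωB97M-V/def2-TZVP//B3LYP-D3(BJ)/def2-SVP in the gas phase.

Where on the path does the transition state lie? The transition state lies at 41% of the stretch of the path in which the bonds change, and judged by how far the bond changes have come, the transition state is early.

Which of the two new bonds has come further there? C5-C9 is further along than O4-C7 at the transition state.

Do C5-C9 and O4-C7 change together or one after the other? Along the path O4-C7 lags behind C5-C9. C5-C9 is half changed at 42% of the stretch of the path in which the bonds change, and O4-C7 is half changed at 63% of that stretch.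

How many stages does the path have? The path has a single stage.

C5-C9 and O4-C7 are again the bonds to read. Next, at 74% of the stretch of the path in which the bonds change the electronic energy at B3LYP-D3(BJ)/def2-SVP in the gas phase is 0.8 kcal/mol below the complex of the two partners, with C5-C9 at 1.61 Å (bond order 0.92), O4-C7 at 2.03 Å (0.60).

The point at 74% of that stretch is not the path's end: its energy stands 32.1 kcal/mol above the minimum at the product end of the path. For the step as drawn, the calculation finds a reaction energy of -32.9 kcal/mol in electronic energy between the minima at the two ends of the path at B3LYP-D3(BJ)/def2-SVP in the gas phase. The def2-SVP basis is too small for the bonds of oxidised sulfur. B3LYP-D3(BJ)/def2-SVP puts this step's reaction energy too low: on the same geometries ωB97M-V/def2-TZVP gives -27.7 kcal/mol.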